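What happens to the atoms when these two molecules join into one, and what does the calculation make of the step?

Start with the groups around the reacting atoms in the drawing: `COC(OC)[C:4](=[C:7]=[O:2])[C:10](C)=[O:6].CO[C:8]#[CH:9]>>COC(OC)[c:4]1[c:7](=[O:2])[c:8](OC)[cH:9][o:6][c:10]1C`.

As drawn, from left to right, this step is a [4+2] cycloaddition of an alpha-oxoketene with an alkyne to a 4H-pyran-4-one.

On the left, the larger molecule, `COC(OC)[C:4](=[C:7]=[O:2])[C:10](C)=[O:6]`, has its ketene unit at C4 and C7, with C7 as the central carbon, doubly bonded to C4 and to O2. Two groups sit on C4. One is a dimethoxymethyl group, a single carbon that carries two methoxy groups and a hydrogen. The other is an acetyl group, in which C10 is the carbonyl carbon, O6 its oxygen, and a methyl group sits on C10. The partner, `[CH:9]#[C:8]OC`, is a terminal alkyne with C8 triply bonded to C9. C8 bears a methoxy group and C9 bears a hydrogen.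

On the right stands one molecule, `CO[c:8]1[cH:9][o:6][c:10](C)[c:4](C(OC)OC)[c:7]1=[O:2]`, with a six-membered ring of C4, C7, C8, C9, O6 and C10. Two bonds are new there. O6-C9 forms between the acetyl oxygen and the hydrogen-bearing alkyne carbon. C7-C8 forms between the ketene's central carbon and the methoxy-bearing alkyne carbon. No bond is gone outright, and the remaining changes are changes of order. C9-C8 drops to a double bond. O6-C10 drops to a single bond. C4-C7 drops to a single bond. C10-C4 rises to a double bond.

Energies, geometries and harmonic frequencies alike come from B3LYP-D3(BJ)/def2-SVP, gas phase; throughout this class two molecules become one; each reaction energy is the difference between the separate, relaxed molecules of the two sides: what the product side has, less what the reactant side has; 298.15 K, every species an ideal gas at 1 atm. This step's reaction energy: -66.8 kcal/mol in electronic energy, -47.2 kcal/mol in free energy; the correction is +19.6 kcal/mol. By itself the entropy term is +15.8 kcal/mol: of two molecules' translation and rotation only one molecule's is left in the product; the remaining +3.8 kcal/mol of the correction comes from zero-point energy and thermal enthalpy. Over 22,021 computed steps of every class in which two molecules become one (up to 28 non-hydrogen atoms), the median correction is +18.1 kcal/mol, four in five from +16.1 kcal/mol to +19.7 kcal/mol; without a class to go by, the estimate is the electronic reaction energy plus 18.1 kcal/mol, give or take 2.0 kcal/mol. That margin comes from the classes counted, most of them cycloadditions, and does not hold for every class: many steps that join two molecules add only about 15 kcal/mol. Narrowed to this class (277 counted steps) the median correction is +18.8 kcal/mol and four in five fall between +17.5 kcal/mol and +20.1 kcal/mol; the step told here stands inside that range. To estimate the reaction energy in free energy of a further step of this class, add 18.8 kcal/mol to its electronic reaction energy and allow 1.3 kcal/mol, as far as that range reaches from the median; what the margin covers is the correction's spread, not the error of a reaction energy. For this step the coarser estimate is -48.7 kcal/mol, the computed value -47.2 kcal/mol: 1.5 kcal/mol away, inside the coarser rule's margin of 2.0 kcal/mol. By the class's median, -66.8 kcal/mol plus 18.8 kcal/mol, the estimate for this step is -48.0 kcal/mol: a gap of 0.8 kcal/mol to the computed -47.2 kcal/mol, inside the class's margin of 1.3 kcal/mol; the nearer estimate is the class's.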